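The reactant side as drawn is a four-membered lactam ring whose carbon next to the carbonyl group carries an imine side chain, while the remaining ring carbon holds a methyl and an amino group. The whole change is `[H]/[N:2]=[CH:3]/[CH:7]1C(C)(N)N[C:6]1=O>>CC1(N)N[C:6](=O)[NH:2][CH:3]=[CH:7]1`. One bond forms, N2-C6, and one breaks, C6-C7, and the product as drawn is a six-membered cyclic urea.

The IAO charges on the labelled atoms, at B3LYP-D3(BJ)/def2-SVP, in e, each at the reactant end of the path, at the transition state and at the product end: C6 0.44, 0.48, 0.49; C7 -0.22, -0.36, -0.25; C3 0.05, 0.07, -0.04; N2 -0.41, -0.36, -0.32. C7 is the ring carbon that stands between the lactam carbonyl carbon and the imine carbon, and of the three places it is at the transition state that C7 is most negative: by 0.14 e against the reactant end of the path, by 0.11 e against the product end. Summed without regard to sign, the charge on the labelled atoms is larger at the transition state than at either end of the path.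

The Wiberg bond orders (IAO basis, at B3LYP-D3(BJ)/def2-SVP) of the bonds that change, again at the reactant end of the path, the transition state and the product end: N2-C6 0.02, 0.42, 1.07; C6-C7 0.89, 0.39, 0.01; C7-C3 1.02, 1.23, 1.79; N2-C3 1.96, 1.70, 1.13. C6 is the carbonyl carbon of the lactam, bonded to the ring nitrogen throughout, and N2 is the imine nitrogen at the end of the side chain, bearing one hydrogen. For these atoms the calculation finds that among the bonds that form or break the one furthest along at the transition state is C6-C7, which breaks, at 57% of its change in bond order; the one least far along is N2-C6, which forms, at 38%. Over the bonds that form or break (N2-C6 and C6-C7), and not over those that only change their order, the synchronicity at the transition state comes to 0.80; at 1 all of them would have gone through the same share of their change in bond order.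

Two of the changing bonds end at C7: the ring bond to the carbonyl carbon and the bond to the imine carbon C3. The Wiberg orders of an atom's own changing bonds, summed at the reactant end of the path, then at the transition state, then at the product end: C7 (C6-C7 and C7-C3): 1.91, 1.62, 1.80, with its lowest value at the transition state. Lowest at the transition state, by 0.10 or more against both ends, in 95, neither lowest nor highest by that much in 5, highest in 0: that is how the sum of the orders of an atom's changing bonds stands in every 100 labelled atoms, in the steps computed for this set as this one was, that have two or more such bonds and are more negative at the transition state than at either end of the path; C7 is among the 95 with the lowest sum at the transition state.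

At the transition state the reacting atoms N2, C3, C7 and C6 form a ring of four atoms, across which the carbonyl carbon passes from carbon to nitrogen. For this passage of C6 the computed path has a barrier in electronic energy above the minimum at the reactant end of the path at ωB97M-V/def2-TZVP//B3LYP-D3(BJ)/def2-SVP in the gas phase that comes to 49.7 kcal/mol.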